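What could the forecaster see, and what not? It had the two drawn structures, the list of bonds that change, the level and the medium. It had no number of the calculation.

The reactant is `[H]/N=[C:6]1\[CH2:2][C:9]1(OC)[O:8]C`, a ring of three carbon atoms, C6, C2 and C9. C6 bears the exocyclic imine nitrogen, C2 is a methylene carbon, and C9 bears two methoxy groups, one of them through O8. The product is `[H]/N=[C:6](\[O:8]C)[C:9](OC)=[CH2:2]`, an open chain. Set side by side, the two drawings say what must change. C6-O8 forms. C6-C2 breaks. C9-O8 breaks. C9-C2 rises to a double bond. The four reacting atoms, C6, C2, C9 and O8, form a ring of four at the transition state.

What did the forecaster make of this? The forecaster reasoned that C9 could take on cationic character, which the remaining methoxy group would stabilise. It reasoned that the imine nitrogen would absorb negative charge. The transition state should therefore be polar, with O8 expected to bridge between C9 and C6. The forecaster thought a methoxy shift through a four-membered arrangement would be hard, since the oxygen would have to bond while two single bonds are partly broken. It reasoned that the gas phase would give no help with the separation of charge, and that the opening of the small ring and the methoxy groups would temper the cost. That reasoning led to its guessed barrier. The forecaster pictured C6-C2 as stretched but not gone, and it pictured C6-O8 as still long. The forecaster judged that making and breaking would both be partial, so it expected a central transition state.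

What has to be known first is the geometry of the saddle point. The calculation gives lengths of 1.75 Å for C6-O8 and 1.65 Å for C6-C2 and 2.11 Å for C9-O8 at the transition state.

Lengths alone say nothing about how much bonding stands behind them, and for that a definition is needed: charges are IAO charges and bond orders are Wiberg bond orders in the IAO basis, at B3LYP-D3(BJ)/def2-SVP on the data set's geometries. The calculation then gives C6-O8 with a bond order of 0.44 at the transition state, C6-C2 with a bond order of 0.74 and C9-O8 with a bond order of 0.25. The fourth changing bond appears as C9-C2 with a bond order of 1.10. How far has each bond come? On the new bond and the ring bond: C6-O8 has made 40% of its change in bond order, and C6-C2 has made 25% of its change in bond order. On the methoxy bond that is given up: C9-O8 has made 75% of its change in bond order. On the average: the three forming and breaking bonds have made 46% of their change in bond order on average.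

Where does the charge sit in that picture? The calculation puts 0.33 e on C9 and -0.49 e on O8. On the other two ring atoms it puts 0.25 e on C6 and -0.33 e on C2.

Now the energies, and before them the convention: what follows is electronic energy at B3LYP-D3/TZVP in the gas phase wherever nothing else is named, with each barrier counted from the reactant as the data set optimised it on its own. The RGD1 data set gives the energies, at B3LYP-D3/TZVP; ours, on the set's geometries, are the bond orders and charges, at B3LYP-D3(BJ)/def2-SVP; the set assigned the saddle point to this reaction with a trained classifier, and it reports no path followed from it at a DFT level. How high is the saddle point? The calculation gives a barrier of 62.6 kcal/mol in electronic energy at B3LYP-D3/TZVP in the gas phase (above the reactant as the data set optimised it on its own). What separates the two sides? The calculation gives a reaction energy in electronic energy at B3LYP-D3/TZVP in the gas phase (between the molecules of the two sides, each as the data set optimised it on its own) that comes to -30.8 kcal/mol. And the way back? For that the calculation gives a reverse barrier of 93.4 kcal/mol in electronic energy at B3LYP-D3/TZVP in the gas phase (above the product as the data set optimised it on its own).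

That leaves the verdicts, item by item. On the new carbon-oxygen bond: the blind forecast of 2.00 Å for C6-O8 at the transition state came out 0.25 Å too long. On the ring bond: the forecast of 2.20 Å for C6-C2 came out 0.55 Å too long. On the position of the saddle point: the blind forecast that the transition state would be central holds: this is a central transition state. On the barrier: the blind forecast of 38.0 kcal/mol for the barrier in electronic energy at B3LYP-D3/TZVP in the gas phase (above the reactant as the data set optimised it on its own) came out 24.6 kcal/mol too low.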